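`C/[CH:4]=[N+:9](/C)[O-:8].COC[C:2](C(F)F)=[O:6]`

Methyl groups stand on C4 and on N9, and a methoxymethyl group and a difluoromethyl group stand on C2, in the reaction as drawn: `C/[CH:4]=[N+:9](/C)[O-:8].COC[C:2](C(F)F)=[O:6]>>COC[C@:2]1(C(F)F)[O:8][N:9](C)[C@@H:4](C)[O:6]1`.

The step drawn here, read from left to right, is a 1,3-dipolar cycloaddition of a nitrone to a carbonyl group.

What is each molecule on the left? The nitrone is a chain of three atoms, C4, N9 and O8. C4 carries its methyl group and one hydrogen and is doubly bonded to N9. N9 bears the formal positive charge and O8 the formal negative charge. The other molecule is a ketone, with C2 doubly bonded to O6.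

What stands on the right? The product is a saturated five-membered ring of two carbons, two oxygens and one nitrogen, and it bears no formal charges.

Which bonds are new, and which are gone? C4-O6 forms, and O8-C2 forms. C4-N9 drops to a single bond, and O6-C2 drops to a single bond; the two double bonds of the left side are gone.

What do the reacting carbons hold in the product? C2 carries O6, O8 and its two groups. C4 carries O6, N9, its methyl group and its hydrogen. Both are drawn as stereocentres.

The two levels differ in how the energy is computed, not in the structures: the geometries are those of B3LYP-D3(BJ)/def2-SVP; by reaction energy is meant the difference between the separate, relaxed molecules of the two sides; all energies are electronic energies in the gas phase.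

This step's reaction energy reads -22.0 kcal/mol at B3LYP-D3(BJ)/def2-SVP and -12.1 kcal/mol at B3LYP-D3(BJ)/def2-TZVP; that is a shift of +9.9 kcal/mol.

Over 36 counted steps of this class, the shift has its median at +7.9 kcal/mol; +5.9 kcal/mol to +9.0 kcal/mol holds eight of ten; among those counted, this step lies over that span.

On a further step of the class, its reaction energy at B3LYP-D3(BJ)/def2-SVP plus 7.9 kcal/mol stands for the one at B3LYP-D3(BJ)/def2-TZVP; 2.0 kcal/mol is the margin (how far that span reaches from its median); such a margin covers the move from one level to the other and says nothing of the error left at the second.

For this step the rule yields -22.0 kcal/mol plus 7.9 kcal/mol, that is -14.1 kcal/mol; the value computed at B3LYP-D3(BJ)/def2-TZVP is -12.1 kcal/mol; the difference, 2.0 kcal/mol, is inside the margin; since the margin is the span's longer side, a step beyond the end nearer the median can still lie inside it. This step's reaction energy is better taken from ωB97M-V/def2-TZVP, which on the same geometries gives -23.9 kcal/mol.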